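I start from the drawing: `Clc1ccc(/[N:7]=[CH:4]/[CH:1]=[N+:6]=[N-:9])cc1>>Clc1ccc(-[n:7]2[n:9][n:6][cH:1][cH:4]2)cc1`. N7 carries the chlorinated benzene ring and is doubly bonded to C4. C4 holds one hydrogen and is joined to C1. C1 holds one hydrogen too and bears the diazo group, with N6 in the middle under the formal plus charge and N9 at the end under the formal minus charge. N7-N9 is the new bond. The product's ring has five atoms. N7-C4 drops to a single bond, and so does C1-N6. C4-C1 gains double-bond character.

As drawn, from left to right, this step is a ring closure of an alpha-diazoimine to a 1,2,3-triazole.

Now my questions. How high is the saddle point of this step? What does that number become when I change the kind of energy, the level or the medium?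

The level is ωB97M-V/def2-TZVP//B3LYP-D3(BJ)/def2-SVP in the gas phase and the energies are given in electronic energy, unless something else is named; a barrier is counted from the reactant at its lowest located minimum. The climb to the saddle point comes out as a barrier in electronic energy above the reactant at its lowest located minimum at ωB97M-V/def2-TZVP//B3LYP-D3(BJ)/def2-SVP in the gas phase that comes to 9.7 kcal/mol. That is my reference number.

I go through the kinds of energy one at a time. Zero-point energy comes in, and I write down a barrier in electronic energy with zero-point energy above the reactant at its lowest located minimum at ωB97M-V/def2-TZVP//B3LYP-D3(BJ)/def2-SVP in the gas phase that comes to 9.6 kcal/mol. Enthalpy is next, and the calculation has a barrier in enthalpy above the reactant at its lowest located minimum at ωB97M-V/def2-TZVP//B3LYP-D3(BJ)/def2-SVP in the gas phase that comes to 9.0 kcal/mol. Free energy follows, and the harmonic treatment yields a barrier in free energy (harmonic, 1 atm) above the reactant at its lowest located minimum at ωB97M-V/def2-TZVP//B3LYP-D3(BJ)/def2-SVP in the gas phase that comes to 10.4 kcal/mol.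

The treatment after Grimme gives each vibration an entropy between that of a harmonic oscillator and that of a free rotor, the softer the vibration, the closer to the rotor, while zero-point energy and enthalpy stay harmonic. With that treatment I note a barrier in free energy (low modes after Grimme, 1 atm) above the reactant at its lowest located minimum at ωB97M-V/def2-TZVP//B3LYP-D3(BJ)/def2-SVP in the gas phase that comes to 10.3 kcal/mol.

The standard state is the last item here. The harmonic free energy gives a barrier in free energy (harmonic, 1 M) above the reactant at its lowest located minimum at ωB97M-V/def2-TZVP//B3LYP-D3(BJ)/def2-SVP in the gas phase that comes to 10.4 kcal/mol. The low-mode free energy gives a barrier in free energy (low modes after Grimme, 1 M) above the reactant at its lowest located minimum at ωB97M-V/def2-TZVP//B3LYP-D3(BJ)/def2-SVP in the gas phase that comes to 10.3 kcal/mol.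

I keep the geometries and change the levels. The barrier in electronic energy above the reactant at its lowest located minimum in the gas phase, always with the saddle point and the minima on both sides as optimised at B3LYP-D3(BJ)/def2-SVP, comes to 7.5 kcal/mol at B3LYP-D3(BJ)/def2-SVP, 11.4 kcal/mol at M06-2X/6-311+G(d,p), 10.6 kcal/mol at M06-2X/6-31G(d), 9.8 kcal/mol at ωB97X-D/6-311+G(d,p) and 9.7 kcal/mol at ωB97M-V/def2-TZVP.

I take each one against the geometry's own level. Set against B3LYP-D3(BJ)/def2-SVP, M06-2X/6-311+G(d,p)//B3LYP-D3(BJ)/def2-SVP raises the barrier, counted from the reactant at its lowest located minimum, by 3.9 kcal/mol, both in electronic energy in the gas phase. Next, set against B3LYP-D3(BJ)/def2-SVP, M06-2X/6-31G(d)//B3LYP-D3(BJ)/def2-SVP raises the barrier, counted from the reactant at its lowest located minimum, by 3.1 kcal/mol, both in electronic energy in the gas phase. Then, set against B3LYP-D3(BJ)/def2-SVP, ωB97X-D/6-311+G(d,p)//B3LYP-D3(BJ)/def2-SVP raises the barrier, counted from the reactant at its lowest located minimum, by 2.3 kcal/mol, both in electronic energy in the gas phase.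

Solvent comes last. Going from the gas phase to a conductor-like polarizable continuum model of acetonitrile at B3LYP-D3(BJ)/def2-SVP, in electronic energy, moves the barrier, counted from the reactant at its lowest located minimum, by 0.9 kcal/mol, which counts as about the same. Next, going from the gas phase to the SMD (solvation model based on density) continuum model of acetonitrile at B3LYP-D3(BJ)/def2-SVP, in electronic energy, moves the barrier, counted from the reactant at its lowest located minimum, by 0.2 kcal/mol, which counts as about the same. I turn to the second solvent. Going from the gas phase to a conductor-like polarizable continuum model of toluene at B3LYP-D3(BJ)/def2-SVP, in electronic energy, moves the barrier, counted from the reactant at its lowest located minimum, by 0.5 kcal/mol, which counts as about the same. Then, going from the gas phase to the SMD (solvation model based on density) continuum model of toluene at B3LYP-D3(BJ)/def2-SVP, in electronic energy, moves the barrier, counted from the reactant at its lowest located minimum, by 0.3 kcal/mol, which counts as about the same.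

Where does the step lead? The step has a -17.7 kcal/mol reaction energy in electronic energy between the minima at the two ends of the path at B3LYP-D3(BJ)/def2-SVP in the gas phase. The path carries a -22.5 kcal/mol reaction energy in electronic energy between the minima at the two ends of the path at ωB97M-V/def2-TZVP//B3LYP-D3(BJ)/def2-SVP in the gas phase.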